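In the reactant `CC(=O)N(C)[C:2](=[CH2:4])[CH2:7][N+:8](C)(C)[O-:9]`, the allylic methylene carbon C7 bears the positively charged nitrogen N8, which also carries two methyl groups and the negatively charged oxygen O9. Next to C7 stands C2, the central carbon of the allyl unit, which bears an amide nitrogen with a methyl group and an acetyl group; C2 is joined by its double bond to C4, a terminal methylene carbon. The product is `CC(=O)N(C)[C:2]([CH2:4][O:9][N:8](C)C)=[CH2:7]`, an isomer of the reactant with no formal charges. As drawn, from left to right, this step is a [2,3]-Meisenheimer rearrangement of an allylic amine oxide. The reacting atoms make up an open chain of five as drawn in the reactant, running O9, N8, C7, C2, C4; the bond drawn as forming joins its two ends, and the one drawn as breaking lies within it. C4-O9 is the new bond, joining the oxygen to the far end of the allyl unit. C7-N8 breaks, and with it the link between the nitrogen and its original carbon is lost. C2-C7 rises to a double bond, and C4-C2 drops to a single bond. On the product side C4 is a methylene carbon bearing O9, and O9 in turn links it to N8, now a neutral nitrogen. C7 is the terminal methylene carbon of the new alkene. Everything here is at B3LYP-D3(BJ)/def2-SVP in the gas phase, the geometries and harmonic frequencies too; in this class one molecule becomes another; for both reaction energies the reactant side's energy is taken off the product side's: a difference between the reactant and the product, each at its lowest located minimum; free energies are for ideal gases at 298.15 K, each species at 1 atm; the entropy term of a correction is minus that temperature times the change of entropy, so a loss of entropy gives it a plus sign. This step has an electronic reaction energy of -13.4 kcal/mol; in free energy it stands at -16.3 kcal/mol: a correction of -2.9 kcal/mol. This correction is made of -0.3 kcal/mol in zero-point energy and thermal enthalpy and -2.6 kcal/mol in the entropy term. Over 17,607 computed steps of every class in which one molecule becomes another (up to 26 non-hydrogen atoms), the median correction is +0.1 kcal/mol, four in five from -1.6 kcal/mol to +3.1 kcal/mol; without a class to go by, the rule by the count of molecules gives the estimate: the electronic reaction energy itself, with a margin of 3.0 kcal/mol. In this class by itself 91 steps are counted: a median correction of -1.8 kcal/mol, with four in five from -2.5 kcal/mol to -1.0 kcal/mol; the step told here stands under that range. The class's own rule puts the reaction energy in free energy of a further step of the class at its electronic reaction energy less 1.8 kcal/mol, margin 0.8 kcal/mol, that range's farthest reach from its median, which covers at least four in five of the counted steps; the two margins come from how far the corrections scatter; the error of the level itself is in neither. Here the rule by the count of molecules leaves -13.4 kcal/mol as it stands, and the calculation gives -16.3 kcal/mol: a gap of 2.9 kcal/mol, inside that rule's margin of 3.0 kcal/mol. With the class known, -13.4 kcal/mol less 1.8 kcal/mol comes to -15.2 kcal/mol, which leaves 1.1 kcal/mol to the computed -16.3 kcal/mol, outside the class's margin of 0.8 kcal/mol; here the class's rule comes nearer.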